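The methyl member is `O=C(c1ccc([C:3]#[N+:7][S-:5])cc1)C(F)(F)F.C[CH:8]=[CH2:6]>>C[C@@H:8]1[S:5][N:7]=[C:3](c2ccc(C(=O)C(F)(F)F)cc2)[CH2:6]1`, and the methoxy member is `O=C(c1ccc([C:3]#[N+:7][S-:5])cc1)C(F)(F)F.CO[CH:8]=[CH2:6]>>CO[C@@H:8]1[S:5][N:7]=[C:3](c2ccc(C(=O)C(F)(F)F)cc2)[CH2:6]1`.

As drawn, from left to right, either reaction is a 1,3-dipolar cycloaddition of a nitrile sulfide to an alkene.

What stays the same in both reactions is the nitrile sulfide: a benzene ring with a trifluoroacetyl ketone on one side and, para to it, the run of C3, N7 and S5. C3 is triple-bonded to N7, with a positive charge drawn on N7 and a negative one on S5. The other partner is a terminal alkene, with C6 as its bare methylene end and C8 as its substituted carbon. In both members, C3-C6 forms and S5-C8 forms. Nothing breaks outright as drawn: C3-N7 drops to a double bond and C6-C8 drops to a single bond.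

The one group that changes sits on C8. In the methyl member, C8 carries a methyl group and the alkene is propene. In the methoxy member, C8 carries a methoxy group, bonded through its oxygen, and the alkene is methyl vinyl ether. C8 gains a bond in the reaction, and the changed group stands directly on it.

Each product is a five-membered ring of one sulfur, one nitrogen and three carbons. In that ring, C3 keeps the aryl group and its double bond to N7, C6 is a methylene, and C8, bonded to S5, is a stereocentre holding the methyl or methoxy group. The ketone and its trifluoromethyl group come through unchanged in both products.

The geometries come from B3LYP-D3(BJ)/def2-SVP for both levels; the two barriers have one kind of zero: the separated molecules; the numbers compared are electronic energies in the gas phase; at 1.0 kcal/mol or less a gap counts as too close to call.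

The methyl member's barrier stands at 4.2 kcal/mol and the methoxy member's at 2.9 kcal/mol at B3LYP-D3(BJ)/def2-SVP: the methoxy member has the lower one, by 1.3 kcal/mol.

The methyl member comes to a barrier of 6.5 kcal/mol at B3LYP-D3(BJ)/def2-TZVP, the methoxy member to one of 5.3 kcal/mol, a gap of 1.2 kcal/mol with the methoxy member as the lower.

With the change of level the methyl member's barrier moves by +2.3 kcal/mol and the methoxy member's by +2.4 kcal/mol; taken as the methoxy member's barrier less the methyl member's, the gap is -1.3 kcal/mol at B3LYP-D3(BJ)/def2-SVP and -1.2 kcal/mol at B3LYP-D3(BJ)/def2-TZVP, a move of 0.1 kcal/mol.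

Over 522 counted pairs, made of 364 reactions of this class, the same change of level moves a barrier by 2.7 kcal/mol in the median and a pair's gap by 0.4 kcal/mol, sizes without sign; eight of ten gaps move by 0.8 kcal/mol or less; where the gap is called at B3LYP-D3(BJ)/def2-SVP, in 284 pairs, the order holds at B3LYP-D3(BJ)/def2-TZVP in 254, turns in none and is too close to call in 30; the count holds this pair too.

Should a further pair of this class come up, the gap at B3LYP-D3(BJ)/def2-TZVP is usually found within 0.8 kcal/mol of the gap at B3LYP-D3(BJ)/def2-SVP; against a gap's 0.4 kcal/mol, a barrier's own median move is 2.7 kcal/mol: twice as much or more; what is counted is how the change of level carries through a pair, not the error of either level.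

Worked on this pair: a move of 0.1 kcal/mol, within the 0.8 kcal/mol that eight of ten keep; and the order stands: the lower barrier is the methoxy member's at B3LYP-D3(BJ)/def2-SVP and at B3LYP-D3(BJ)/def2-TZVP.

How often such an estimate holds was counted on some computed cases of the class; for further cases it may hold less often.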